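What could the forecaster see? It had the structures, the bonds that change, the level and the medium. It had no number of the calculation. I start where it started, with the reaction as drawn: `CC[N-:6]/[N+:2](C)=[N:9]/C.FC(F)[C:3]#[CH:8]>>CC[N:6]1[N:2](C)[N:9](C)[C:3](C(F)F)=[CH:8]1`.

The step drawn here, read from left to right, is a 1,3-dipolar cycloaddition of an azimine to an alkyne.

Partner A is `CC[N-:6]/[N+:2](C)=[N:9]/C`, which bears N2, N6 and N9, and partner B is `[CH:8]#[C:3]C(F)F`, which bears C3 and C8.

I read the drawing. N6 bears the ethyl group and the formal negative charge. N2 bears a methyl group and the formal positive charge. N9 bears the other methyl group and is drawn double to N2. C3 carries the difluoromethyl group. C8 is the terminal carbon, with its hydrogen. Two bonds form: N9-C3 and N6-C8. That closes a five-membered ring of N6, N2, N9, C3 and C8. N9-N2 drops to a single bond. C3-C8 is drawn triple on the left and double on the right.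

Now the forecaster's reasoning. The forecaster mistakenly reasoned that the negative charge, which resonance in fact shares about equally between N6 and N9, lay largely on N6. On that premise it judged N6 the strongest nucleophile of the dipole. It thought C8 the electron-poor, exposed end of the alkyne. The forecaster expected N6-C8 to be the more advanced bond at the transition state, and it expected N9-C3 to stay appreciably longer. The forecaster judged the dipole reactive and the alkyne activated by its difluoromethyl group. It concluded that the barrier should be kept in check. It expected a strongly exothermic step forming two strong bonds, and it concluded that the transition state should come early. It pictured both forming bonds still long there.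

Now the calculation. I go to the saddle point and start with geometry. The optimised structure has an N6-C8 distance of 2.04 Å at the transition state. Concerning this distance, the forecast of 2.20 Å for N6-C8 was 0.16 Å too long.

I turn to the other forming bond. The same structure has an N9-C3 distance of 2.32 Å. The forecast of 2.50 Å for N9-C3 was 0.18 Å too long. The finished ring has an N9-C3 distance of 1.43 Å at the product end of the path and an N6-C8 distance of 1.40 Å.

What is the shape of the path? Along the path the bonds change in one stage.

How far have the bonds come at the saddle point? For this question, bond orders are Wiberg bond orders in the IAO basis and charges are IAO charges, at B3LYP-D3(BJ)/def2-SVP. The forming pair carries a bond order of 0.38 for N6-C8 at the transition state and a bond order of 0.25 for N9-C3. The bonds already present in the partners stand at a bond order of 2.48 for C3-C8, a bond order of 1.36 for N9-N2 and a bond order of 1.29 for N6-N2. N6-C8 has covered 34% of the way to its product bond order, and N9-C3 has covered 24% of the way to its product bond order. On average the two forming bonds stand at 29% of their change in bond order. The calculation also reports a synchronicity of 0.84 at the transition state. The blind forecast that the transition state would be early holds: the saddle point is early.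

Does charge cross between the partners? Partner A has given up 0.13 e of charge at the transition state, and partner B has taken up 0.13 e of charge at the transition state.

Energies come now, and I fix the convention: unless something else is named, an energy here is an electronic energy at ωB97M-V/def2-TZVP on geometries from B3LYP-D3(BJ)/def2-SVP in the gas phase, and a barrier is counted from the complex of the two partners.

Which frontier pairing is the narrower? The gap from the HOMO of partner B to the LUMO of partner A at B3LYP-D3(BJ)/def2-SVP, 7.8 eV, is larger than the gap from the HOMO of partner A to the LUMO of partner B at B3LYP-D3(BJ)/def2-SVP, 5.2 eV.

What does it cost to bend the partners into place? The electronic distortion energy of partner A at B3LYP-D3(BJ)/def2-SVP in the gas phase, 21.7 kcal/mol, is larger than that of partner B, 10.1 kcal/mol. Against that cost stands an electronic interaction energy of -16.1 kcal/mol between the two distorted partners at the transition state at B3LYP-D3(BJ)/def2-SVP in the gas phase.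

For the whole step I note a reaction energy in electronic energy between the minima at the two ends of the path at ωB97M-V/def2-TZVP//B3LYP-D3(BJ)/def2-SVP in the gas phase that comes to -53.1 kcal/mol.

Now the height of the pass. One figure is a 15.6 kcal/mol barrier in electronic energy above the separated molecules at B3LYP-D3(BJ)/def2-SVP in the gas phase. I commit to the last one: the step has a 14.1 kcal/mol barrier in electronic energy above the complex of the two partners at ωB97M-V/def2-TZVP//B3LYP-D3(BJ)/def2-SVP in the gas phase. The blind forecast of 13.0 kcal/mol for the barrier in electronic energy above the complex of the two partners at ωB97M-V/def2-TZVP//B3LYP-D3(BJ)/def2-SVP in the gas phase was 1.1 kcal/mol too low, which counts as a hit.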